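For the step `C[S@@:5](=[O:9])[CH2:2][CH2:8]c1ccco1>>C[S:5][OH:9].c1coc([CH:8]=[CH2:2])c1`, which bonds are made and broken, and what is each molecule on the two sides? The bonds to be made and broken are these: H8-O9 forms, and H8-C8 and C2-S5 break. As drawn, from left to right, this step is a sulfoxide syn elimination. The left side holds one molecule, `C[S@@:5](=[O:9])[CH2:2][CH2:8]c1ccco1`. A chain of two carbons, C2 and C8, links the sulfur S5 to a furan. That furan is a five-membered ring holding one oxygen atom. C8 is attached to the ring carbon next to the ring oxygen. S5 carries a methyl group and is drawn as a stereocentre with a defined configuration. O9 is a terminal oxygen with no hydrogen on it, and H8 is one of the two hydrogens on C8. C2 is a methylene carbon bound to S5. The right side holds two molecules. The first, `C[S:5][OH:9]`, is methanesulfenic acid, in which O9 bears the former H8 and S5 is drawn without a stereocentre. The sulfur-oxygen bond is drawn double on the left and single on the right. The second, `[CH2:2]=[CH:8]c1ccco1`, is a furan bearing a vinyl group. C8-C2 rises to a double bond. In that vinyl group, C2 is the terminal methylene and C8 is the inner carbon, with one hydrogen, attached to the ring. All three molecules are drawn without formal charges. Everything here is at B3LYP-D3(BJ)/def2-SVP in the gas phase, the geometries and harmonic frequencies too; each reaction energy is the difference between the separate, relaxed molecules of the two sides: what the product side has, less what the reactant side has; in this class one molecule becomes two. For this step the calculation gives a reaction energy of 7.1 kcal/mol in electronic energy and of 4.5 kcal/mol with zero-point energy: its correction is -2.6 kcal/mol. The correction is a change in zero-point energy, the energy that every vibration keeps even at absolute zero: where one molecule splits, some of its vibrations turn into translation and rotation of the two parts, which takes from the product side's zero-point energy. Across all classes, over 8,144 computed steps in which one molecule becomes two (none larger than 24 non-hydrogen atoms), the corrections centre on a median of -3.8 kcal/mol, with four in five between -5.0 kcal/mol and -2.4 kcal/mol; for a step whose class is not counted, that gives: electronic reaction energy less 3.8 kcal/mol, margin 1.4 kcal/mol. Counting this class alone, 93 steps give a median correction of -2.9 kcal/mol, four in five between -3.2 kcal/mol and -2.5 kcal/mol; the step told here stands inside that range. On a further step of the class the estimate of the reaction energy with zero-point energy is its electronic reaction energy less 2.9 kcal/mol, give or take 0.4 kcal/mol (how far that range reaches from its median); the two margins come from how far the corrections scatter; the error of the level itself is in neither. For this step the count of molecules alone leads to 3.3 kcal/mol, the calculation to 4.5 kcal/mol: a gap of 1.2 kcal/mol, inside the count's margin of 1.4 kcal/mol. With the class's median instead, 7.1 kcal/mol less 2.9 kcal/mol makes 4.2 kcal/mol, 0.3 kcal/mol away from the computed 4.5 kcal/mol, inside the class's margin of 0.4 kcal/mol; on this step the class's rule is the closer of the two. Oxidised sulfur needs a larger basis than def2-SVP. With the geometries unchanged, a better level, ωB97M-V/def2-TZVP, gives this step an electronic reaction energy of +16.1 kcal/mol.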